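In the reaction as drawn, `Fc1cc(F)cc([C@@H:5]2[CH:1]=[CH:3][CH2:6][CH:7]=[CH:8]2)c1>>Fc1cc(F)cc(-[c:5]2[cH:1][cH:3][cH:6][cH:7][cH:8]2)c1.[H][H]`, the reacting ring atom C5 bears H5 and a phenyl group with a fluorine atom at each meta position, and the reacting ring atom C6 bears H6 and a second hydrogen atom. The step drawn here, read from left to right, is a loss of dihydrogen from a cyclohexa-1,4-diene to an arene. C5 and C6 stand opposite each other in the six-membered ring of `Fc1cc(F)cc([CH:5]2[CH:1]=[CH:3][CH2:6][CH:7]=[CH:8]2)c1`. C1 and C8 flank C5, C3 and C7 flank C6, and the ring double bonds are C1-C3 and C7-C8. The bonds H5-C5 and C6-H6 break and the bond H5-H6 forms, which releases H5 and H6 as `[H][H]`. The ring bonds C5-C1, C5-C8, C3-C6 and C6-C7 gain double-bond character, and C1-C3 and C7-C8 stop being localised double bonds. What is new in `Fc1cc(F)cc(-[c:5]2[cH:1][cH:3][cH:6][cH:7][cH:8]2)c1` is a benzene ring, in which C5 bears the fluorinated phenyl group as its one substituent and C6 bears one hydrogen atom. The geometries come from B3LYP-D3(BJ)/def2-SVP; the barriers, electronic energies in the gas phase, count from the reactant at its lowest located minimum. From B3LYP-D3(BJ)/def2-SVP to B3LYP-D3(BJ)/def2-TZVP this step's barrier goes from 45.4 kcal/mol to 45.7 kcal/mol: by +0.3 kcal/mol. The 100 steps of its class computed alike show +0.4 kcal/mol in the median for that change, eight of ten between +0.2 kcal/mol and +0.6 kcal/mol: this step lies inside that span. Take the barrier at B3LYP-D3(BJ)/def2-SVP of a next step computed alike and add the median of its class; the barrier at B3LYP-D3(BJ)/def2-TZVP should lie within 0.2 kcal/mol of that: the sum lay that near in eight of ten or more of the steps counted. This step's own barriers, 45.4 kcal/mol at B3LYP-D3(BJ)/def2-SVP and 45.7 kcal/mol at B3LYP-D3(BJ)/def2-TZVP, differ by 0.3 kcal/mol; adding the median gives 45.8 kcal/mol and leaves 0.1 kcal/mol: within the allowance. The 100 steps counted include this step.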